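A: Here is the step as drawn: `c1(c(OC)c(OC)cc([c:4]1)O[C@@H]1O[C@@H]([C@H]([C@@H]([C@H]1O)O)O)CO[C@H]1[C@H]([C@H](O)[C@H]([C@@H](O1)C)O)O)OC[CH:1]=[CH2:5]>>[C@H:1]1([CH2:5])[c:4]2c(cc(c(c2OC1)OC)OC)O[C@H]1[C@H](O)[C@H]([C@@H]([C@H](O1)CO[C@H]1[C@@H](O)[C@@H]([C@H]([C@H](C)O1)O)O)O)O`. C4 is a ring carbon with no hydrogen and an open valence. One of its ring neighbours bears the oxygen that links the sugar units, and the other bears the allyl ether oxygen.

B: And the allyl group?

A: That ether oxygen is joined through a methylene group to C1, and C1 carries a double bond to the terminal carbon C5. Two methoxy groups stand further round the benzene ring.

B: Which bonds have to change?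

A: C1-C4 forms, so a ring closes through C4, its neighbouring ring carbon, the ether oxygen, the methylene group and C1. C5-C1 becomes a single bond, and the product shows the open valence on C5.

The drawing shows a closure of a five-membered ring by an aryl radical on an allyl group.

B: How close are C1 and C4 at the saddle point, and what has happened to the double bond there?

A: The transition state has a C1-C4 separation of 2.34 Å at the saddle and C5-C1 measuring 1.34 Å in the transition state.

B: What are the values on either side for comparison?

A: The allyl group has C5-C1 measuring 1.32 Å at the path's reactant end and C5-C1 measuring 1.49 Å at the product end. The new ring bond has C1-C4 at 1.52 Å at the product end.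

B: How high does the barrier lie?

A: For the energies, gas-phase electronic energy is meant, measured from the minimum at the start of the path. Energies and coordinates were computed with a neural network potential, OrbMol v2. Here the calculation returns a barrier of 2.6 kcal/mol. One initial conformer underlies the barrier.

B: And where does the step come out?

A: This step carries a -33.1 kcal/mol reaction energy, from one end of the path to the other. The potential was fitted to ωB97M-V with def2-TZVPD.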